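Which bonds have to be made and broken in `NN(O)[NH:6][CH2:2][O:5][CH3:4]>>[O:5]=[CH2:2].NN(O)[NH:6][CH3:4]`, and what barrier does the calculation give for that change?

Take the labels in turn: C4-N6 has to form, C4-O5 and C2-N6 have to break, and C2-O5 rises to a double bond. What changes in this step is this: a carbon-nitrogen bond forms, a carbon-nitrogen bond breaks, a carbon-oxygen bond breaks and a carbon-oxygen single bond becomes a double bond; the class of this step holds steps that start from one molecule, taken from two public data sets and computed anew, that share one pattern of such changes with it. For the class it counts which bonds change and which of them share an atom, nothing else in the molecule; no member has more than 10 non-hydrogen atoms.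

Now look at what carries those bonds. The reactant is a single open chain, and neither it nor the products bear a formal charge. The chain links N6 to the methylene carbon C2, C2 to the ether oxygen O5, and O5 to the methyl carbon C4. C2 bears two hydrogens, and with N6 and O5 it has two bonds to atoms other than hydrogen. C4 bears three hydrogens. O5 bears no hydrogen. N6 bears one hydrogen, and its third bond goes to a nitrogen that carries an amino group and a hydroxyl group. At the saddle point the reacting atoms C2, O5, C4 and N6 form a ring of four atoms. Two molecules come out of the step. One is formaldehyde, in which O5 is joined to C2 alone. The other has the methyl group on N6, in the place where C2 stood.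

On geometries from B3LYP-D3(BJ)/def2-SVP throughout: electronic energies in the gas phase, with barriers from the minimum at the reactant end of the path. At B3LYP-D3(BJ)/def2-SVP this step's barrier is 70.7 kcal/mol, at ωB97M-V/def2-TZVP 74.3 kcal/mol: a move by +3.6 kcal/mol. Eight of ten of the 128 steps of its class computed alike show a move between -1.4 kcal/mol and +4.9 kcal/mol, with a median of +1.0 kcal/mol: this step lies inside that span. Here the allowance outweighs the class's median move, +1.0 kcal/mol; the barrier at ωB97M-V/def2-TZVP of a next step computed alike is estimated by its barrier at B3LYP-D3(BJ)/def2-SVP with the class's median added, give or take 3.9 kcal/mol: of the steps counted, eight of ten or more bear that out. This step's own barriers, 70.7 kcal/mol at B3LYP-D3(BJ)/def2-SVP and 74.3 kcal/mol at ωB97M-V/def2-TZVP, differ by 3.6 kcal/mol; adding the median gives 71.7 kcal/mol and leaves 2.6 kcal/mol: within the allowance. This step belongs to the 128 steps counted.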